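The question is what the barrier of the step `[CH2:6]=[S+:9][O-:8].C[C:5](C)=[CH:7]c1ncco1>>C[C:5]1(C)[O:8][S:9][CH2:6][C@@H:7]1c1ncco1` comes to, and on what that number depends.

In `C[C:5](C)=[CH:7]c1ncco1` the double bond joins C5 and C7. C5 carries two methyl groups, and C7 carries one hydrogen and the oxazolyl group. In `[CH2:6]=[S+:9][O-:8]` the methylene carbon C6 is doubly bonded to S9, which bears a positive formal charge, and S9 is joined to O8, which bears a negative one. Two bonds form, C6-C7 and O8-C5, and a five-membered ring closes; C6-S9 and C7-C5 each drop to a single bond.

As drawn, from left to right, this step is a 1,3-dipolar cycloaddition of a sulfine (a thiocarbonyl oxide) to an alkene.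

The forecaster reasoned that a sulfine is a weak dipole. Its barrier should stand somewhat above that of the most reactive dipoles. The forecaster thought the step would turn a weak carbon-sulfur pi bond and a carbon-carbon pi bond into two sigma bonds. It expected the weakness of the carbon-sulfur pi bond to outweigh the cost of closing the ring and the sulfur-oxygen single bond. The step should therefore run clearly downhill.

A height needs a convention: the level is ωB97M-V/def2-TZVP//B3LYP-D3(BJ)/def2-SVP in the gas phase and the energies are given in electronic energy, unless something else is named; a barrier is counted from the separated molecules. The calculation gives the step a barrier in electronic energy above the separated molecules at ωB97M-V/def2-TZVP//B3LYP-D3(BJ)/def2-SVP in the gas phase that comes to 18.5 kcal/mol. On the height of the climb, the blind forecast of 19.0 kcal/mol for the barrier in electronic energy above the separated molecules at ωB97M-V/def2-TZVP//B3LYP-D3(BJ)/def2-SVP in the gas phase came out 0.5 kcal/mol too high, which counts as a hit.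

The count of the climb can begin at a second starting point. From there the step has a barrier in electronic energy above the complex of the two partners at ωB97M-V/def2-TZVP//B3LYP-D3(BJ)/def2-SVP in the gas phase that comes to 24.9 kcal/mol. Counted from the complex of the two partners the barrier in electronic energy at B3LYP-D3(BJ)/def2-SVP in the gas phase is 9.7 kcal/mol higher than counted from the separated molecules. Keep basis-set superposition in mind: with a double-zeta basis, partners that sit close use each other's basis functions, so the complex and the saddle point both come out a few kcal/mol too low relative to the separated molecules.

The next variable is the level of theory, with the geometries kept as they are. On the geometries optimised at B3LYP-D3(BJ)/def2-SVP, the saddle point's and those of the minima on both sides, the barrier in electronic energy above the separated molecules in the gas phase comes to 8.6 kcal/mol at B3LYP-D3(BJ)/def2-SVP, 8.5 kcal/mol at PBE0-D3(BJ)/def2-SVP, 15.3 kcal/mol at ωB97X-D/6-311+G(d,p) and 18.5 kcal/mol at ωB97M-V/def2-TZVP. Measured against the geometry's own level, in electronic energy in the gas phase, the change from B3LYP-D3(BJ)/def2-SVP to PBE0-D3(BJ)/def2-SVP//B3LYP-D3(BJ)/def2-SVP moves the barrier, counted from the separated molecules, by 0.1 kcal/mol, which counts as about the same. In the second comparison, in electronic energy in the gas phase, the change from B3LYP-D3(BJ)/def2-SVP to ωB97X-D/6-311+G(d,p)//B3LYP-D3(BJ)/def2-SVP raises the barrier, counted from the separated molecules, by 6.7 kcal/mol.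

The path ends in the ring `CC1(C)OSC[C@@H]1c1ncco1`. The step has a -29.3 kcal/mol reaction energy in electronic energy between the minima at the two ends of the path at ωB97M-V/def2-TZVP//B3LYP-D3(BJ)/def2-SVP in the gas phase. The geometry's own level gives a -31.7 kcal/mol reaction energy in electronic energy between the minima at the two ends of the path at B3LYP-D3(BJ)/def2-SVP in the gas phase. The molecules on their own show a -36.3 kcal/mol reaction energy in electronic energy between the separate, relaxed molecules of the two sides at ωB97M-V/def2-TZVP//B3LYP-D3(BJ)/def2-SVP in the gas phase. The blind forecast of -29.0 kcal/mol for the reaction energy in electronic energy between the separate, relaxed molecules of the two sides at ωB97M-V/def2-TZVP//B3LYP-D3(BJ)/def2-SVP in the gas phase came out 7.3 kcal/mol too high.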